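What does the step `c1cccc(c1)Cn1ncc2c(SC[C:1]#[CH:4])ncnc12.C1(CCCCC1)[N:9]=[N+:8]=[N-:3]>>c1nn(Cc2ccccc2)c2ncnc(c12)SC[c:1]1[n:3][n:8][n:9](C2CCCCC2)[cH:4]1` do to its reacting atoms, and how high is its barrier?

In the substrate, C4 is the terminal alkyne carbon and carries one hydrogen. C1, its triple-bonded neighbour, carries the methylene group, and that methylene group is joined to a sulfur atom on the fused ring system bearing the benzyl group. In the cyclohexyl azide, N9 carries the cyclohexyl ring, N8 is the central nitrogen with the formal positive charge, and N3 is the terminal nitrogen with the formal negative charge. In the product, C4 is bonded to N9 and C1 to N3, and a triazole ring stands in place of the alkyne and the azide.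

The reaction is a cycloaddition of an azide to a terminal alkyne that gives the 1,4-triazole.

The drawing shows C4-N9 and C1-N3 as new bonds. C4-C1, N9-N8 and N8-N3 remain in the product as bonds of the ring. Both geometries and energies were computed with OrbMol v2 (a neural network potential). The potential imitates ωB97M-V/def2-TZVPD. A small network trained on like steps at the potential's target DFT level corrected both geometries and energies.

How long are the new bonds at the transition state, and is one of them shorter than the other? C4-N9 in the transition state, 2.13 Å, and C1-N3, 2.12 Å, are about the same. The triazole ring has C4-N9 of length 1.35 Å at the path's product end and a C1-N3 distance of 1.35 Å at the product end of the path.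

In what follows, GFN2-xTB supplied both the charges and the Wiberg bond orders. What are the bond orders of the new bonds at the transition state, and of the bonds that come from the alkyne and the azide? The new bonds show a C4-N9 bond order of 0.27 at the transition state and a C1-N3 bond order of 0.28. The alkyne and azide bonds show a C4-C1 bond order of 2.56, an N9-N8 bond order of 1.50 and an N8-N3 bond order of 2.04.

How high does the barrier lie? Now the energies: counting starts at the partners' complex, with gas-phase electronic energy. The step faces a barrier of 23.5 kcal/mol. A single arrangement and conformer of the partners was followed, and a lower one is not ruled out.

Where does the step finish in energy? The product comes out with an energy of reaction of -72.8 kcal/mol, from the first minimum to the last.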